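The forecaster had the structures, the bonds that change, the level, the medium and the question in front of it, and it had no number of the calculation.

What stands on the page? The reaction as drawn is `FC(F)c1cccc[n:7]1.[CH2:4]1[O:8][O:5]1>>FC(F)c1cccc[n+:7]1[O-:8].[CH2:4]=[O:5]`.

As drawn, from left to right, this step is an oxidation of a pyridine at nitrogen to its N-oxide by a dioxirane.

Partner A is `FC(F)c1cccc[n:7]1`, which bears N7, and partner B is `[CH2:4]1[O:8][O:5]1`, which bears C4, O5 and O8.

Which atoms are involved? Partner A is a six-membered ring with N7 in it and a difluoromethyl group on the ring carbon next to N7. Partner B is a three-membered ring of C4, O5 and O8. N7-O8 forms, O8-O5 breaks and O8-C4 breaks, which leaves O5 on C4, and O5-C4 rises to a double bond in formaldehyde.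

What did the structures suggest about the barrier? The forecaster pictured the ring nitrogen attacking O8 along the axis of the weak oxygen-oxygen bond. The difluoromethyl group beside N7 should make the ring a poorer nucleophile and should raise the barrier. The forecaster thought that the very weak oxygen-oxygen bond of the oxidant would pull the barrier back down.

How should the transition state look? The forecaster reasoned that a strongly exothermic step should have a transition state resembling the reactants. N7-O8 should still be long there, and O8-O5 should be stretched only part of the way to rupture. The forecaster concluded that the transition state would be early.

Now the energies. What follows is enthalpy at ωB97M-V/def2-TZVP on geometries from B3LYP-D3(BJ)/def2-SVP in the gas phase, with each barrier counted from the separated molecules, wherever nothing else is named. The step as a whole comes to a -26.6 kcal/mol reaction energy at ωB97M-V/def2-TZVP//B3LYP-D3(BJ)/def2-SVP in the gas phase, in enthalpy, between the separate, relaxed molecules of the two sides.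

How high is the barrier on the way there? The barrier in enthalpy above the separated molecules in the gas phase, always with the saddle point and the minima on both sides as optimised at B3LYP-D3(BJ)/def2-SVP, comes to 11.4 kcal/mol at B3LYP-D3(BJ)/def2-SVP, 12.6 kcal/mol at B3LYP-D3(BJ)/def2-TZVP, 23.6 kcal/mol at M06-2X/6-311+G(d,p), 15.3 kcal/mol at PBE0-D3(BJ)/def2-SVP and 22.9 kcal/mol at ωB97M-V/def2-TZVP. The blind forecast of 19.0 kcal/mol for the barrier in enthalpy above the separated molecules at ωB97M-V/def2-TZVP//B3LYP-D3(BJ)/def2-SVP in the gas phase came out 3.9 kcal/mol too low.

What kind of path is it? The path has a single stage, and the transition state has a single imaginary frequency of 483i cm-1.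

Which length does the new bond reach? The calculation has an N7-O8 distance of 1.77 Å at the transition state, against an N7-O8 distance of 1.27 Å at the product end of the path. The blind forecast of 1.95 Å for N7-O8 at the transition state came out 0.18 Å too long.

The oxygen-oxygen bond comes next. The optimised structures have an O8-O5 distance of 1.49 Å at the reactant end of the path and an O8-O5 distance of 1.95 Å at the transition state. The forecast of 1.90 Å for O8-O5 came out 0.05 Å too short, which counts as a hit.

What of the third bond? For the carbon-oxygen bond that O8 has to give up, the structures show an O8-C4 distance of 1.38 Å at the reactant end of the path and an O8-C4 distance of 1.46 Å at the transition state.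

Bond orders and charges take the story on from the lengths. The charges are IAO charges and the bond orders are of Wiberg's kind, in the IAO basis, at B3LYP-D3(BJ)/def2-SVP.

How much charge crosses between the partners? Partner A has given up 0.48 e of charge at the transition state, and partner B has taken up 0.48 e of charge at the transition state. Beside a charge of -0.28 e on N7 at the reactant end of the path stands a charge of 0.00 e on N7 at the transition state. For the oxygen that stays on carbon, a charge of -0.23 e on O5 at the reactant end of the path stands beside a charge of -0.47 e on O5 at the transition state.

What does a continuum around the reacting pair do to the barrier? Going from the gas phase to a conductor-like polarizable continuum model of acetonitrile at B3LYP-D3(BJ)/def2-SVP, in electronic energy, lowers the barrier, counted from the separated molecules, by 7.8 kcal/mol. Going from the gas phase to a conductor-like polarizable continuum model of toluene at B3LYP-D3(BJ)/def2-SVP, in electronic energy, lowers the barrier, counted from the separated molecules, by 3.9 kcal/mol.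

How far has each bond come at the transition state? The optimised structure shows an N7-O8 bond order of 0.52 at the transition state, an O8-O5 bond order of 0.43 and an O8-C4 bond order of 0.82. The bond order of O8-C4 at the transition state, 0.82, is larger than that of O8-O5, 0.43. In terms of progress, N7-O8 stands at 41% of its change in bond order at the transition state, and O8-O5 stands at 57% of its change in bond order. O8-C4 stands at 15% of its change in bond order, and along the path O8-C4 lags behind O8-O5. The three forming and breaking bonds have made 38% of their change in bond order on average at the transition state. The blind forecast that the transition state would be early holds: this is an early transition state.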